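Bonds to make and break in `N(n1c(ccc1)[CH:6]=[O:9])c1ccncc1.C1CC[C@H]([N:4]1/[CH:10]=[CH:8]\C)C([OH:1])=O>>C([O-:1])(=O)[C@@H]1CCC/[N+:4]1=[CH:10]\[C@@H:8]([C@H:6]([OH:9])c1n(ccc1)Nc1ccncc1)C`: C6-C8 forms, O9-H1 forms, H1-O1 breaks. The step is an addition of a proline enamine to an aldehyde. Reading the drawing: in the reactants C8 and C10 are the two alkene carbons, C8 with the methyl group, C10 on N4, the nitrogen of the five-membered ring. C6 is the aldehyde carbon on the pyrrole ring, O9 is its oxygen, and H1 is the acid hydrogen on O1. In the product C10-C8 drops to a single bond, N4-C10 becomes a double bond and O9-C6 becomes a single bond. There the former H1 is bonded to O9, N4 carries a formal plus charge and O1 a formal minus charge, so the product is neutral overall with two charged sites.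

What is the barrier of this step? One saddle point carries several correct numbers. Which kind of energy is quoted, and from which zero is it counted? For these notes, barriers count from the separated molecules, as gas-phase electronic energy, if nothing else is said. The neural network potential OrbMol v2 provided the structures and energies. On that convention this step has a barrier that comes to 4.4 kcal/mol above the isolated molecules, in electronic energy. The barrier is that of one initial conformer.

Next, the kind of energy. The treatment after Grimme gives each vibration an entropy between that of a harmonic oscillator and that of a free rotor, the softer the vibration the closer to the rotor, while zero-point energy and enthalpy stay harmonic. In this step, free energy (low modes treated after Grimme, at 298 K and 1 atm) in place of electronic energy raises the barrier measured from the separate molecules by 16.3 kcal/mol. The step now has a barrier that comes to 20.7 kcal/mol above the separate molecules, in free energy.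

Now the zero of the count. Two partners offer two zeros: the molecules apart, or the pair held as one minimum. How far apart do those two zeros lie? Back in electronic energy, from the two partners' complex the electronic barrier is 13.4 kcal/mol higher than from the separated molecules. The same saddle point carries a barrier that comes to 17.8 kcal/mol above the partners' complex, in electronic energy. Beside it stands a barrier that comes to 18.8 kcal/mol above the two partners' complex, in free energy.

The step has a reaction energy of 3.0 kcal/mol between the path's two minima (a count that starts at the reactant complex), in electronic energy. The potential stands in for ωB97M-V/def2-TZVPD. The energy of the saddle point was lowered by three tenths of a kcal/mol, to match DFT on similar steps. Zero-point energy is not part of the electronic energies, and a hydrogen moves in this step. The drawing leaves out a hydrogen bond from a hydrogen on nitrogen of the substrate to O1, present at the end.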